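The forecaster saw what we have on the board now: the two structures, the bonds that change and the question, and it saw no number from any calculation. Here is the step as drawn: `COC(=O)[N-:8]/[N+:1](C)=[N:7]/C.C/[CH:2]=[CH:4]\C>>COC(=O)[N:8]1[N:1](C)[N:7](C)[C@H:2](C)[C@@H:4]1C`. As drawn, from left to right, this step is a 1,3-dipolar cycloaddition of an azimine to an alkene. Partner A is `C/[N:7]=[N+:1](\C)[N-:8]C(=O)OC`, which bears N1, N7 and N8, and partner B is `C/[CH:2]=[CH:4]\C`, which bears C2 and C4.

Let us read the drawing before anything else. N1 is the middle nitrogen of the chain and carries a methyl group. N7 at one end carries a methyl group, and N8 at the other end carries the ester group. C2 and C4 each carry a methyl group, and the two methyl groups stand cis on the double bond. N7-C2 and N8-C4 are the two new bonds, and they close a ring of five atoms: N1, N7, C2, C4 and N8. That much anyone can read from the lines. What the lines leave open is how high the pass is, how long the new bonds are at the top, and where on the path the top lies.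

The forecaster reasoned that the ester group would draw the negative charge of N8 toward the carbonyl oxygen. It reasoned that N7 would keep its lone pair local and be the stronger nucleophile. The forecaster assumed that the dipole would act mainly as the electron donor toward an unactivated alkene. It therefore expected N7-C2 to run ahead of N8-C4 at the transition state, and it expected N8-C4 to be the longer of the two. The forecaster thought that the unactivated alkene would hold the reaction back, while it thought that a reactive dipole would help. The forecaster guessed a barrier above the complex of the two partners from that balance. The forecaster judged that nothing would push the transition state unusually late. It pictured both new bonds still extended and the alkene only partly pyramidalised, and it concluded that the transition state would be central.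

Now the calculation, and the height of the pass comes first. Unless something else is named, an energy here is an electronic energy at ωB97M-V/def2-TZVP on geometries from B3LYP-D3(BJ)/def2-SVP in the gas phase, and a barrier is counted from the complex of the two partners. On the geometries optimised at B3LYP-D3(BJ)/def2-SVP, the saddle point's and those of the minima on both sides, the barrier in electronic energy above the complex of the two partners in the gas phase comes to 13.8 kcal/mol at B3LYP-D3(BJ)/def2-SVP, 15.6 kcal/mol at M06-2X/6-31G(d), 18.6 kcal/mol at M06-2X/def2-TZVP, 17.9 kcal/mol at ωB97X-D/6-311+G(d,p) and 18.0 kcal/mol at ωB97M-V/def2-TZVP. The blind forecast of 17.5 kcal/mol for the barrier in electronic energy above the complex of the two partners at ωB97M-V/def2-TZVP//B3LYP-D3(BJ)/def2-SVP in the gas phase lies 0.5 kcal/mol under the calculated value and counts as a hit. Beyond the top lies the product ring, with a reaction energy of -36.5 kcal/mol in electronic energy between the minima at the two ends of the path at ωB97M-V/def2-TZVP//B3LYP-D3(BJ)/def2-SVP in the gas phase.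

What do the partners pay to reach the top? The electronic distortion energy of partner A at B3LYP-D3(BJ)/def2-SVP in the gas phase, 9.3 kcal/mol, and that of partner B, 9.6 kcal/mol, are about the same. Once in that shape they meet with an electronic interaction energy of -14.9 kcal/mol between the two distorted partners at the transition state at B3LYP-D3(BJ)/def2-SVP in the gas phase.

The path runs in one stage, and the saddle point carries a single imaginary frequency of 325i cm-1. We turn to the geometry at that point. The bond to the methyl-bearing end comes out as N7-C2 at 2.13 Å at the transition state. The forecast of 2.15 Å for N7-C2 is 0.02 Å longer than the calculated value and counts as a hit. On the ester side the structure has N8-C4 at 2.16 Å. The forecast of 2.38 Å for N8-C4 is 0.22 Å longer than the calculated value. In the product ring the optimised structure has N7-C2 at 1.46 Å at the product end of the path and N8-C4 at 1.47 Å. Looking at the motion across the top, N7-C2 makes up 59% of the stretching of the two forming bonds in the imaginary mode, and N8-C4 makes up 41% of the stretching of the two forming bonds in the imaginary mode.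

To say where the top lies we need one more convention on the board. The bond orders are of Wiberg's kind, in the IAO basis and the charges are IAO charges, at B3LYP-D3(BJ)/def2-SVP. The two new bonds stand with N7-C2 with a bond order of 0.38 at the transition state and N8-C4 with a bond order of 0.33. Inside the partners we read N7-N1 with a bond order of 1.33, C2-C4 with a bond order of 1.46 and N1-N8 with a bond order of 1.20. Between the partners, partner A has taken up 0.10 e of charge at the transition state, and partner B has given up 0.10 e of charge at the transition state. The forecaster's guess that the dipole would act mainly as the electron donor does not hold: by these charges it is the net acceptor. For the pair of new bonds, N7-C2 and N8-C4 are about equally far along at the transition state, with a synchronicity of 0.95 at the transition state. Bond by bond, N7-C2 has covered 39% of the way to its product bond order at the transition state, and N8-C4 has covered 35% of the way to its product bond order. On average the two forming bonds stand at 37% of their change in bond order. The blind forecast that the transition state would be central does not hold: the saddle point is early.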